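What can be read off the drawing, with no energy known yet? The acetoxymethyl member runs as `C/[CH:2]=[CH:1]\[CH:9]=[CH2:8].CC(=O)OC[CH:6]=[O:4]>>CC(=O)OC[C@H:6]1[CH2:8][CH:9]=[CH:1][C@H:2](C)[O:4]1`, and the cyclobutyl member runs as `C/[CH:2]=[CH:1]\[CH:9]=[CH2:8].C1CC([CH:6]=[O:4])C1>>C[C@H:2]1[CH:1]=[CH:9][CH2:8][C@H:6](C2CCC2)[O:4]1`. Both members share the diene `[CH2:8]=[CH:9]/[CH:1]=[CH:2]\C`. Its methyl group sits on C2, and its other end, C8, is a methylene end. The two aldehydes are `CC(=O)OC[CH:6]=[O:4]` and `[O:4]=[CH:6]C1CCC1`. Two bonds form, C8-C6 and C2-O4, and a ring of six atoms closes. C6-O4 drops to a single bond, as do C8-C9 and C1-C2, while C9-C1 rises to a double bond.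

What differs, and where does it sit? The one change is the group on C6, and C6 is an atom on which a new bond forms. The varied group therefore stands directly on a reacting atom.

What might such a group do, judged from the structures alone? The forecaster reasoned that the ester oxygen of the acetoxymethyl group would pull electron density out of the carbonyl. It reasoned that the cyclobutyl group would donate electron density toward the carbonyl. The forecaster expected the acetoxymethyl member to have the lower barrier, by a gap that would come mainly from this inductive pull.

The level is ωB97M-V/def2-TZVP//B3LYP-D3(BJ)/def2-SVP in the gas phase, the energies are given in electronic energy and a barrier is counted from the separated molecules, unless something else is named. The blind forecast that the acetoxymethyl member would have the lower barrier holds: the barrier in electronic energy above the separated molecules at ωB97M-V/def2-TZVP//B3LYP-D3(BJ)/def2-SVP in the gas phase for the cyclobutyl member, 28.1 kcal/mol, is higher than that for the acetoxymethyl member, 26.1 kcal/mol. As to the size of the difference, the blind forecast of 3.0 kcal/mol for the gap by which the acetoxymethyl member would lie below the other, both barriers taken in electronic energy above the separated molecules at ωB97M-V/def2-TZVP//B3LYP-D3(BJ)/def2-SVP in the gas phase, came out 1.0 kcal/mol too large, which counts as a hit. Counted directly between the members, the barrier in electronic energy above the separated molecules at ωB97M-V/def2-TZVP//B3LYP-D3(BJ)/def2-SVP in the gas phase of the cyclobutyl member lies 2.0 kcal/mol above that of the acetoxymethyl member.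

A sceptic now has to look inside the transition states. In each member the reacting atoms form a ring of six atoms at an endo transition state. C8-C6 is the bond on the carbon that carries the varied group, and C2-O4 is its partner. How far has each bond come, and what charge sits on the four atoms that join? Bond orders are Wiberg bond orders in the IAO basis and charges are IAO charges, at B3LYP-D3(BJ)/def2-SVP. The two members are about the same in the share of its change in bond order that C8-C6 has made, the share of its change in bond order that C2-O4 has made, the charge on C8, the charge on C2, the charge on C6 and the charge on O4, all at the transition state.

Where does each step end? The reaction energy in electronic energy between the separate, relaxed molecules of the two sides at ωB97M-V/def2-TZVP//B3LYP-D3(BJ)/def2-SVP in the gas phase for the acetoxymethyl member, -30.3 kcal/mol, and that for the cyclobutyl member, -29.4 kcal/mol, are about the same.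

One question remains: how far do the barriers hang on the method? The barrier in electronic energy above the separated molecules at B3LYP-D3(BJ)/def2-SVP in the gas phase for the acetoxymethyl member, 19.6 kcal/mol, is lower than that for the cyclobutyl member, 22.4 kcal/mol.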